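Read the two reactants as drawn before trusting any number. The amino member is `C[CH:2](C)[C:6](=O)/[C:8](O)=[CH:9]/N`, the methyl member `C/[CH:9]=[C:8](\O)[C:6](=O)[CH:2](C)C`. In both, C2 is the central carbon of an isopropyl group and is bonded to the carbonyl carbon C6. C6 is bonded to C8, which bears a hydroxyl group, and C8 is double-bonded to C9. The one group that varies sits on C9 itself. In the products, `C[CH:2](C)[CH:9](N)[C:8](O)=[C:6]=O` and `C[C@@H:9]([C:8](O)=[C:6]=O)[CH:2](C)C`, the isopropyl group is found on C9: C2-C9 forms and C2-C6 breaks, C6-C8 rises to a double bond and C8-C9 drops to a single bond. The changed group therefore stands directly on an atom that receives a new bond. The reacting atoms C2, C6, C8 and C9 form a ring of four atoms at the transition state.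

What has to be known? How high is each barrier? How long are the two bonds to C2 at each saddle point? What charge sits on the reacting carbons? Where does each step finish in energy?

An energy needs its convention stated: what follows is electronic energy at B3LYP-D3/TZVP in the gas phase wherever nothing else is named, with each barrier counted from the reactant as the data set optimised it on its own. The energies are the RGD1 data set's own, at B3LYP-D3/TZVP; the set assigned each saddle point to its reaction with a trained classifier and reports no path followed from any of them at a DFT level; bond orders and charges are ours, at B3LYP-D3(BJ)/def2-SVP on the data set's geometries. On the barriers, going from the methyl member to the amino member lowers the barrier in electronic energy at B3LYP-D3/TZVP in the gas phase (above the reactant as the data set optimised it on its own) by 8.8 kcal/mol, from 91.8 kcal/mol to 83.0 kcal/mol.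

The varied group is on C9. The bond to ask about next is C2-C9, and in the computed structures C2-C9 at the transition state of the methyl member, 2.36 Å, is longer than that bond at the transition state of the amino member, 2.30 Å. Then the bond that C2 gives up: C2-C6 at the transition state of the amino member, 2.21 Å, is shorter than that bond at the transition state of the methyl member, 2.27 Å. Within the amino member, C2-C6 at the transition state of the amino member, 2.21 Å, is shorter than C2-C9, 2.30 Å; within the methyl member, C2-C9 at the transition state of the methyl member, 2.36 Å, is longer than C2-C6, 2.27 Å. On position, the transition state is central in both members.

Lengths say nothing about where the electrons are. For that, charges are IAO charges and bond orders are Wiberg bond orders in the IAO basis, at B3LYP-D3(BJ)/def2-SVP on the data set's geometries. At the carbon that bears the varied group, the charge on C9 at the transition state of the amino member, 0.07 e, is more positive than that at the transition state of the methyl member, -0.04 e. At the carbonyl carbon, the charge on C6 at the transition state of the methyl member, 0.31 e, and that at the transition state of the amino member, 0.32 e, are about the same. At the carbon of the isopropyl group, the charge on C2 at the transition state of the amino member, -0.21 e, is more negative than that at the transition state of the methyl member, -0.17 e.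

Where does the step finish? By the calculation, the reaction energy in electronic energy at B3LYP-D3/TZVP in the gas phase (between the molecules of the two sides, each as the data set optimised it on its own) for the amino member, 33.1 kcal/mol, is higher than that for the methyl member, 25.4 kcal/mol.

Which charge goes with the barrier in this pair?

In this pair the lower barrier in electronic energy at B3LYP-D3/TZVP in the gas phase goes with the more negative charge on C2 at the transition state.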